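Every bond survives this step, and the tolyl ring, the sulfonyl group, the triazole and the oxadiazolone keep their connections on both sides of it: `n1n[n:2]([CH:6]2[CH2:7][CH2:8][N:9]([CH2:4][CH2:5]2)[S:3](=O)(=O)[c:1]2ccc(cc2)C)cc1-c1noc(=O)[nH]1`

No bond forms or breaks: this is a piperidine ring leaving its chair. S3 joins the tolyl ring at C1 and the piperidine at N9, while across the ring C6 holds the triazole through N2, and the triazole carries the oxadiazolone on one of its carbons. The origin of coordinates and energies is a neural network potential, OrbMol v2. The moving part is the piperidine ring itself, the chain C8-C7-C6-C5-C4-N9, closed by the N9-C8 bond. N2 on C6 is axial and S3 on N9 is equatorial in the starting chair. The path starts from this chair, which need not be the lower one. From the chair the ring passes to a twist-boat. A turn about S3-N9 comes with the motion.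

The forecaster judged the starting chair the less favourable one, reasoning that the flat triazole could turn its edge away from the ring and that its contacts with the axial hydrogens on C4 and C8 would cost little. It expected that strain to ease as the ring twisted and N2 moved to a roughly pseudo-equatorial position, which in its view put both the barrier and the end energy somewhat below those of a plain carbon ring. The forecaster also took N9 to be almost flat (mistakenly, as a sulfonamide nitrogen in a piperidine chair is normally pyramidal), its lone pair delocalised toward sulfur, and reasoned from this that the bonds around N9 had little staggering preference to lose in the eclipsed transition region. It thought S3 would stay roughly equatorial and the tolyl ring would merely rotate, adding little. It treated the oxadiazolone as a distant passenger and allowed only a faint contribution from the polar triazole and sulfonyl groups sensing each other across the ring. On those grounds it began from the values for a simple ring and subtracted from both the barrier and the end energy.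

The potential was fitted to ωB97M-V/def2-TZVPD. The calculation follows the ring along the step, from its starting minimum to its final one.

Gas-phase electronic energy is meant, measured from the starting minimum, unless said otherwise. The calculation assigns the step a barrier of 5.0 kcal/mol in electronic energy. A single initial conformer lies behind the barrier. The same step also carries a barrier of 4.4 kcal/mol in free energy at 298 K, Grimme's treatment of low modes. The guess for the barrier in electronic energy, 8.5 kcal/mol, proved 3.5 kcal/mol too high. Counted from the start, the final form is 3.0 kcal/mol higher in electronic energy. In free energy at 298 K, the end minus the start is 2.1 kcal/mol. On the end minus the start in electronic energy the forecaster offered 4.0 kcal/mol, which is 1.0 kcal/mol too high. The profile also lists 2.0 kcal/mol in electronic energy for the reverse step.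

In the chair the sum of the three bond angles at N9 is about 340°, at the saddle point 360°, in the twist-boat about 355°. The ring's puckering amplitude is 0.55 Å in the chair, 0.60 Å at the transition state and 0.75 Å in the twist-boat. The step stops short of the other chair, which was not computed.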